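`c1c[n:4][c:9]([N:6]=[N+:8]=[N-:1])o1>>c1c[n:4]2[n:1][n:8][n:6][c:9]2o1`

`COc1co[c:9]([N:6]=[N+:8]=[N-:1])[n:4]1>>COc1co[c:9]2[n:6][n:8][n:1][n:4]12`

Each of the two reactions drawn here, read from left to right, is an azide-tetrazole ring closure.

What stays the same in the hydrogen member and the methoxy member is the reacting core. Each reactant is an azide on an oxazole, a five-membered ring of three carbons, one oxygen and one nitrogen. C9 lies between the ring oxygen and the ring nitrogen N4, and it carries the azide chain: N6 is bonded to C9, N8 stands in the middle with a positive formal charge, and the terminal N1 has a negative one. In both members the chain end bonds to the ring nitrogen: N4-N1 forms, and no bond breaks. Around the new ring, C9-N6 rises to a double bond, and C9-N4 and N6-N8 each drop to a single bond. The one group that is changed stands on the ring carbon bonded to N4. In the hydrogen member this carbon bears hydrogen; in the methoxy member it bears a methoxy group, attached through its oxygen. That carbon is next to N4, an atom that gains a bond. Each product is a neutral bicycle of two five-membered rings that share one carbon-nitrogen bond: the oxazole ring and a new tetrazole ring of one carbon and four nitrogens.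

The barriers are told in electronic energy, in the gas phase; which barrier is the lower is said only for gaps over 1.0 kcal/mol; either member's barrier starts from the reactant at its lowest located minimum; both levels are asked on one set of geometries, optimised at B3LYP-D3(BJ)/def2-SVP.

The hydrogen member comes to a barrier of 31.4 kcal/mol at M06-2X/def2-TZVP, the methoxy member to one of 32.8 kcal/mol: the two lie 1.4 kcal/mol apart, and the hydrogen member has the lower barrier.

At ωB97M-V/def2-TZVP, the hydrogen member has a barrier of 27.3 kcal/mol and the methoxy member one of 28.7 kcal/mol: the two lie 1.4 kcal/mol apart, and the hydrogen member has the lower barrier.

The hydrogen member's barrier moves by -4.1 kcal/mol from M06-2X/def2-TZVP to ωB97M-V/def2-TZVP, the methoxy member's by -4.1 kcal/mol: taken as the methoxy member's barrier less the hydrogen member's, the gap is +1.4 kcal/mol before the change and after, no move to the tenth.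

Over 424 counted pairs, made of 368 reactions of this class, 3.5 kcal/mol is the median size of a barrier's move and 0.1 kcal/mol that of a gap's; eight of ten gaps move by 0.1 kcal/mol or less; counted over the 58 pairs whose gap is called at M06-2X/def2-TZVP: the same order at ωB97M-V/def2-TZVP in 51, the other order in none, too close to call in 7; this pair is among those counted.

If a further pair of this class is in question, the gap at M06-2X/def2-TZVP carries over to ωB97M-V/def2-TZVP as it is, within 0.1 kcal/mol in eight cases of ten; against a gap's 0.1 kcal/mol, a barrier's own median move is 3.5 kcal/mol: twice as much or more; none of these numbers says how accurate either level is.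

The gap of this pair moves by 0.0 kcal/mol, which lies within the 0.1 kcal/mol of eight in ten; the pair's order holds: the hydrogen member has the lower barrier at M06-2X/def2-TZVP and at ωB97M-V/def2-TZVP.

How often such an estimate holds was counted on some computed cases of the class; for further cases it may hold less often.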